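What the forecaster could see in this case was limited to the drawn structures, the list of bonds that change, the level and medium, and the question asked. It could see no number of the calculation: no energy, no length, no charge.

The step as drawn is `C1COC(/[CH:1]=[S+:3]/[O-:2])O1.FC(F)(F)[C:5]#[C:4]C(F)(F)F>>FC(F)(F)[C:5]1=[C:4](C(F)(F)F)[O:2][S:3][C@@H:1]1C1OCCO1`. The step drawn here, read from left to right, is a 1,3-dipolar cycloaddition of a sulfine (a thiocarbonyl oxide) to an alkyne. Partner A is `[O-:2]/[S+:3]=[CH:1]/C1OCCO1`, which bears C1, O2 and S3, and partner B is `FC(F)(F)[C:5]#[C:4]C(F)(F)F`, which bears C4 and C5.

Read from the structures, partner A has S3 between C1 and O2, with a formal positive charge on S3 and a formal negative charge on O2. C1 bears one hydrogen and a five-membered ring with two oxygens. Partner B has the triple bond C5-C4, with a trifluoromethyl group on each carbon. Two bonds must form, C1-C5 and O2-C4, and they close a ring of five atoms: C1, C5, C4, O2 and S3. In that ring C1-S3 drops to a single bond, and C5-C4, drawn triple in partner B, is drawn double.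

The forecaster reasoned that the two trifluoromethyl groups made partner B strongly electrophilic. It expected the main orbital interaction to run from a filled orbital of partner A into the empty orbital of partner B. That filled orbital should be concentrated on C1, and C1-C5 should therefore lead. The forecaster pictured C1-C5 at the transition state as clearly shorter than O2-C4. The forecaster thought partner A a dipole of limited reactivity and its oxygen end a poor nucleophile; it judged the barrier from these two points. The forecaster expected a clearly exothermic step with a strong new carbon-carbon bond, and it concluded that the transition state would be early.

The account now passes to the calculation, and the geometry of the saddle point is the place to begin. The optimised structure has C1-C5 at 2.34 Å at the transition state. The forecast of 2.20 Å for C1-C5 was 0.14 Å too short, which counts as a hit. For the second forming bond, the calculation places O2-C4 at 2.03 Å. The forecast of 2.50 Å for O2-C4 was 0.47 Å too long. The forecast that C1-C5 would be clearly shorter than O2-C4 does not hold: O2-C4 is the shorter of the two. Two further lengths give the scale for these distances: C1-C5 at 1.51 Å at the product end of the path and O2-C4 at 1.34 Å.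

Lengths alone leave open how far the electrons have reorganised, and for that question charges are IAO charges and bond orders are Wiberg bond orders in the IAO basis, at B3LYP-D3(BJ)/def2-SVP. The forming bonds appear as C1-C5 with a bond order of 0.28 at the transition state and O2-C4 with a bond order of 0.33. The three other bonds whose computed order changes appear as C1-S3 with a bond order of 1.41, C5-C4 with a bond order of 2.42 and O2-S3, which is drawn single on both sides, with a bond order of 1.16. Measured against the ring, C1-C5 has covered 27% of the way to its product bond order, and O2-C4 has covered 29% of the way to its product bond order. O2-C4 and C1-C5 are about equally far along at the transition state. The two forming bonds have made 28% of their change in bond order on average at the transition state. On the position of the saddle point along the path, the blind forecast that the transition state would be early holds: the transition state is early. Along the path the bonds change in one stage.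

Across the two partners, partner A has given up 0.11 e of charge at the transition state, and partner B has taken up 0.11 e of charge at the transition state. Within partner A, the calculation has C1 with a charge of -0.41 e at the reactant end of the path and C1 with a charge of -0.30 e at the transition state. Its oxygen end goes from O2 with a charge of -0.78 e at the reactant end of the path to O2 with a charge of -0.66 e at the transition state.

Energies remain, and unless something else is named, an energy here is an electronic energy at ωB97M-V/def2-TZVP on geometries from B3LYP-D3(BJ)/def2-SVP in the gas phase, and a barrier is counted from the complex of the two partners. The cost of reaching the saddle point can be split between the partners. The electronic distortion energy of partner A at B3LYP-D3(BJ)/def2-SVP in the gas phase, 9.3 kcal/mol, is smaller than that of partner B, 11.8 kcal/mol. Against these stands an electronic interaction energy of -17.8 kcal/mol between the two distorted partners at the transition state at B3LYP-D3(BJ)/def2-SVP in the gas phase. The 9.3 kcal/mol of electronic energy to distort partner A, the 11.8 kcal/mol of electronic energy to distort partner B and the electronic interaction energy of -17.8 kcal/mol between them add up to the barrier of 3.3 kcal/mol in electronic energy above the separated molecules at B3LYP-D3(BJ)/def2-SVP in the gas phase. The whole step comes to a reaction energy in electronic energy between the minima at the two ends of the path at ωB97M-V/def2-TZVP//B3LYP-D3(BJ)/def2-SVP in the gas phase that comes to -58.6 kcal/mol. The climb from the complex is a barrier in electronic energy above the complex of the two partners at ωB97M-V/def2-TZVP//B3LYP-D3(BJ)/def2-SVP in the gas phase that comes to 18.7 kcal/mol. The blind forecast of 16.0 kcal/mol for the barrier in electronic energy above the complex of the two partners at ωB97M-V/def2-TZVP//B3LYP-D3(BJ)/def2-SVP in the gas phase was 2.7 kcal/mol too low.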